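Start with the drawing, propyl member: `CCC[C:3]1=[C:4](C#N)[C:2](=[O:1])[C:6](=[O:10])[O:9]1>>CCC[C:3]([C:4](C#N)=[C:2]=[O:1])=[O:9].[C-:6]#[O+:10]`. And the 3-fluorophenyl member: `N#C[C:4]1=[C:3](c2cccc(F)c2)[O:9][C:6](=[O:10])[C:2]1=[O:1]>>N#C[C:4]([C:3](c1cccc(F)c1)=[O:9])=[C:2]=[O:1].[C-:6]#[O+:10]`.

Both rings have five atoms: O9, C3, C4, C2 and C6. C4 carries the cyano group, C2 carries the carbonyl oxygen O1, and C6 carries the carbonyl oxygen O10. The two members differ in the group on C3 alone: a saturated three-carbon chain in one, a benzene ring with a fluorine in the other.

Two bonds break, O9-C6 and C6-C2, and C6 leaves with O10 as carbon monoxide. C3 is on neither breaking bond. It sits next to O9, one end of the first bond named, so the change stands one atom away from the reacting atoms. In the drawn product O9-C3 rises to a double bond, C4-C3 drops to a single bond, and C2-C4 rises to a double bond in the ketene, while C6-O10 rises to a triple bond in carbon monoxide.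

From the structures alone, the forecaster reasoned that the aryl group would extend the conjugation of the reactant and stabilize it. It argued that this extended conjugation would give way to a weaker aryl-ketone conjugation along the path. A propyl group should stabilize the reactant only weakly. The forecaster expected the propyl member to have the lower barrier, since the conjugated aryl reactant should be stabilized relative to its transition state. The forecaster reasoned that the difference would come from conjugation at one carbon, and it judged the gap from that.

Energies are given in electronic energy at ωB97M-V/def2-TZVP//B3LYP-D3(BJ)/def2-SVP in the gas phase, unless something else is named, and a barrier is counted from the reactant at its lowest located minimum. On which member comes out below the other: the blind forecast that the propyl member would have the lower barrier holds: the barrier in electronic energy above the reactant at its lowest located minimum at ωB97M-V/def2-TZVP//B3LYP-D3(BJ)/def2-SVP in the gas phase for the propyl member, 27.0 kcal/mol, is lower than that for the 3-fluorophenyl member, 28.8 kcal/mol. From one member to the other, the barrier in electronic energy above the reactant at its lowest located minimum at ωB97M-V/def2-TZVP//B3LYP-D3(BJ)/def2-SVP in the gas phase of the 3-fluorophenyl member lies 1.8 kcal/mol above that of the propyl member. The blind forecast of 2.0 kcal/mol for the gap by which the propyl member would lie below the other, both barriers taken in electronic energy above the reactant at its lowest located minimum at ωB97M-V/def2-TZVP//B3LYP-D3(BJ)/def2-SVP in the gas phase, came out 0.2 kcal/mol too large, which counts as a hit.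

Now the two transition states. O9 is bonded to C3, so O9-C6 is the bond to ask about, and then C6-C2. Bond orders are Wiberg bond orders in the IAO basis, at B3LYP-D3(BJ)/def2-SVP. The two members are about the same in the mean share of their change in bond order that the two breaking bonds have made, the share of its change in bond order that O9-C6 has made, the share of its change in bond order that C6-C2 has made and the synchronicity, all at the transition state. As for the place on the path, the transition state is late in both members.

Then the far end of the step, with the ketene and carbon monoxide apart: the reaction energy in electronic energy between the separate, relaxed molecules of the two sides at ωB97M-V/def2-TZVP//B3LYP-D3(BJ)/def2-SVP in the gas phase for the 3-fluorophenyl member, 16.7 kcal/mol, is higher than that for the propyl member, 15.4 kcal/mol.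

One more look at the two barriers, from the geometry calculation: the barrier in electronic energy above the reactant at its lowest located minimum at B3LYP-D3(BJ)/def2-SVP in the gas phase for the 3-fluorophenyl member, 32.2 kcal/mol, is higher than that for the propyl member, 28.5 kcal/mol.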